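Which groups sit on the reacting atoms of `C[C:4](=[O:9])[CH:8]=[C:3]=[O:1].C[C:2](c1cccc(C(F)(F)F)c1)=[O:6]>>C[C:4]1=[CH:8][C:3](=[O:1])[O:6][C@:2](C)(c2cccc(C(F)(F)F)c2)[O:9]1`? In `C[C:4](=[O:9])[CH:8]=[C:3]=[O:1]`, C4 is a ketone carbon: it bears a methyl group, a double bond to O9 and a single bond to C8. C8 carries one hydrogen and a double bond to C3, and C3 also has a double bond to O1. In `C[C:2](=[O:6])c1cccc(C(F)(F)F)c1`, C2 is a ketone carbon as well, with a double bond to O6, a methyl group and a phenyl ring. That ring carries a trifluoromethyl group meta to the ring carbon bonded to C2.

As drawn, from left to right, this step is a [4+2] cycloaddition of an alpha-oxoketene with a carbonyl compound to a 1,3-dioxin-4-one.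

Which oxygen meets which carbon? The ketone oxygen O9 of the ketene molecule meets the ketone carbon C2 of the other molecule, and the oxygen O6 of that ketone meets the ketene carbon C3. O9-C2 is one new bond and C3-O6 is the other. These two bonds form, and no bond breaks.

What becomes of the double bonds? Along the chain of O9, C4, C8 and C3, O9-C4 drops to a single bond, C4-C8 rises to a double bond, and C8-C3 drops to a single bond. In the ketone, C2-O6 drops to a single bond.

What is new in the product? `C[C:4]1=[CH:8][C:3](=[O:1])[O:6][C@:2](C)(c2cccc(C(F)(F)F)c2)[O:9]1` holds a new six-membered ring built from C2, O9, C4, C8, C3 and O6. C2 now bears two oxygens, O6 and O9, beside its methyl group and substituted phenyl ring, and it is drawn as a stereocentre. C3 bears O1 and O6, and C4 keeps its methyl group on the ring double bond to C8.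

Both barriers are electronic energies in the gas phase, counted from the complex of the two partners, on geometries from B3LYP-D3(BJ)/def2-SVP. A complex of the two molecules lies 11.2 kcal/mol below them at B3LYP-D3(BJ)/def2-SVP, and the saddle point 2.1 kcal/mol below them: counted from the separated molecules the barrier would be negative, so the barriers here count from the complex. The depth of the complex is no sharp number here: in a double-zeta basis close partners borrow each other's basis functions, and that lowers both the complex and the transition state by a few kcal/mol against the separated molecules.

This step's barrier reads 9.1 kcal/mol at B3LYP-D3(BJ)/def2-SVP and 10.0 kcal/mol at B3LYP-D3(BJ)/def2-TZVP, a move by +0.9 kcal/mol. Eight of ten of the 248 steps of its class computed alike show a move between +0.8 kcal/mol and +2.4 kcal/mol, with a median of +1.7 kcal/mol: this step lies inside that span. The barrier at B3LYP-D3(BJ)/def2-SVP with the class's median added came within 0.9 kcal/mol of the barrier at B3LYP-D3(BJ)/def2-TZVP in eight of ten or more of these steps: allow for as much on a next step of the class. For this step too the sum came within the allowance: 10.8 kcal/mol, 0.8 kcal/mol from its barrier at B3LYP-D3(BJ)/def2-TZVP; taken as it is, the barrier at B3LYP-D3(BJ)/def2-SVP misses that at B3LYP-D3(BJ)/def2-TZVP by 0.9 kcal/mol; this step is one of the 248 steps counted.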